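In `[CH3:7][CH2:5][Se@@:4](C)=[O:3]`, selenium Se4 carries a double-bonded oxygen O3, a methyl group and an ethyl group, whose methylene carbon C5 is bonded to Se4 and whose methyl carbon C7 bears H7 among its three hydrogens; the reaction as drawn is `C[Se@:4]([CH2:5][CH3:7])=[O:3]>>[CH2:7]=[CH2:5].C[Se:4][OH:3]`. The step drawn here, read from left to right, is a selenoxide syn elimination. The reactant is ethyl methyl selenoxide, and the drawing marks Se4 as a stereocentre. The products are ethene, built from C5 and C7, and methaneselenenic acid, in which Se4 holds the methyl group and O3, and O3 holds the former H7. H7 passes from C7 to O3: the H7-C7 bond breaks and the H7-O3 bond forms. The C5-Se4 bond breaks as well. C7-C5 rises to a double bond, and Se4-O3 drops to a single bond. At the saddle point, the reacting atoms H7, C7, C5, Se4 and O3 form a ring of five atoms. As its zero a barrier has the reactant at its lowest located minimum; nothing was optimised in a solvent model: the gas-phase geometries are kept, and the energy in such a model is computed on them as they are; all barriers rest on electronic energies from B3LYP-D3(BJ)/def2-SVP. For this step a barrier of 18.9 kcal/mol in the gas phase stands beside one of 22.1 kcal/mol in a conductor-like polarizable continuum model of acetonitrile: a change of +3.2 kcal/mol. Across the 134 steps counted in this class, the shifts centre on a median of +2.1 kcal/mol, with eight of ten inside +0.8 kcal/mol to +3.0 kcal/mol; this step belongs to those counted and lies above that span. If a further step of this class is in question, add 2.1 kcal/mol to its barrier in the gas phase to estimate the one in the conductor-like model of acetonitrile; the margin that goes with the estimate is 1.3 kcal/mol (so far does the span reach from its median); that margin is on the change of medium alone; more than half of the median shift is margin here (1.3 kcal/mol of 2.1 kcal/mol): the direction carries to a further step, the size much less so. With this step's own numbers the rule reads 18.9 kcal/mol plus 2.1 kcal/mol, or 21.0 kcal/mol; in the conductor-like model of acetonitrile the calculation finds 22.1 kcal/mol, so that 1.1 kcal/mol lies between the two, inside the margin; with nothing added the gap would be 3.2 kcal/mol; the margin goes by the span's longer side, so a step past the end that lies nearer the median may still be inside it.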